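Notes to self on one ring opening, two members. Start with the drawing. `C[C@@:8]1(C(F)F)[CH:9]=[CH:4][O:7]1` is a four-membered ring with one oxygen and one ring double bond. Its ring atoms run O7, C4, C9, C8, with the double bond between C4 and C9. C8 is the ring carbon with two substituents: a methyl group and a difluoromethyl group. The partner `C[C@:8]1(c2ncco2)[CH:9]=[CH:4][O:7]1` keeps the ring and the methyl group, and an oxazol-2-yl group, attached through a ring carbon, stands on C8 in place of the difluoromethyl group.

That is the one change, and it sits directly on an atom that loses a bond. O7-C8 breaks. Then O7-C4 rises to a double bond, C9-C8 rises to a double bond, and C4-C9 drops to a single bond. The open-chain products are `C/C(=C/C=O)C(F)F` and `C/C(=C/C=O)c1ncco1`.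

What would one guess from the structures alone? The forecaster pictured C8 going planar and electron-deficient at the transition state. The two fluorines of the difluoromethyl group should pull electron density from that carbon, and the group should offer no pi system for conjugation. The oxazol-2-yl ring should conjugate with the forming double bond to C9. The forecaster judged that this conjugation would outweigh the inductive cost of a somewhat electron-poor ring. The forecaster concluded that the oxazol-2-yl member would have the lower barrier, and it guessed a size for the gap.

The level is ωB97M-V/def2-TZVP//B3LYP-D3(BJ)/def2-SVP in the gas phase and the energies are given in electronic energy, unless something else is named; a barrier is counted from the reactant at its lowest located minimum. On the direction: the blind forecast that the oxazol-2-yl member would have the lower barrier holds: the barrier in electronic energy above the reactant at its lowest located minimum at ωB97M-V/def2-TZVP//B3LYP-D3(BJ)/def2-SVP in the gas phase for the difluoromethyl member, 27.7 kcal/mol, is higher than that for the oxazol-2-yl member, 25.5 kcal/mol. The blind forecast of 3.0 kcal/mol for the gap by which the oxazol-2-yl member would lie below the other, both barriers taken in electronic energy above the reactant at its lowest located minimum at ωB97M-V/def2-TZVP//B3LYP-D3(BJ)/def2-SVP in the gas phase, came out 0.8 kcal/mol too large, which counts as a hit.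

Going from the difluoromethyl member to the oxazol-2-yl member, the barrier in electronic energy above the reactant at its lowest located minimum at ωB97M-V/def2-TZVP//B3LYP-D3(BJ)/def2-SVP in the gas phase of the oxazol-2-yl member lies 2.2 kcal/mol below that of the difluoromethyl member.

Now the two transition states. The bond to ask about is O7-C8, which ends on the carbon that carries the changed group. O7-C8 at the transition state of the difluoromethyl member, 2.02 Å, is shorter than that bond at the transition state of the oxazol-2-yl member, 2.06 Å.

Charges and bond progress come next, and the bond orders are of Wiberg's kind, in the IAO basis and the charges are IAO charges, at B3LYP-D3(BJ)/def2-SVP. The transition state is central in both members. The two members are about the same in the charge on O7 and the charge on C8, all at the transition state.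

At the product end of the step, the reaction energy in electronic energy between the separate, relaxed molecules of the two sides at ωB97M-V/def2-TZVP//B3LYP-D3(BJ)/def2-SVP in the gas phase for the oxazol-2-yl member, -24.9 kcal/mol, is lower than that for the difluoromethyl member, -19.4 kcal/mol.

Last, the barriers once more at the geometry's own level: the barrier in electronic energy above the reactant at its lowest located minimum at B3LYP-D3(BJ)/def2-SVP in the gas phase for the difluoromethyl member, 24.8 kcal/mol, is higher than that for the oxazol-2-yl member, 19.6 kcal/mol.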